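Take the drawing first, the one thing here that needs no trust: `Cl[C:3]([CH:9]=[CH2:5])=[CH2:4].C/[N:8]=[CH:1]/C1OCCO1>>C[N:8]1[CH2:4][C:3](Cl)=[CH:9][CH2:5][C@H:1]1C1OCCO1`. The diene `[CH2:5]=[CH:9][C:3](=[CH2:4])Cl` meets the imine `C/[N:8]=[CH:1]/C1OCCO1`, and two bonds form, C5-C1 and C4-N8. What sits on those reacting atoms? C4 and C5 are the methylene ends of the diene and carry no group. Chlorine sits on C3, the neighbour of C4. N8 carries a methyl group. C1 carries one hydrogen and the group that varies: a 1,3-dioxolan-2-yl group in the imine above, an ethyl group in `CC/C=N/C`. The change stands directly on an atom that takes a new bond, and the diene and the methyl group on nitrogen are common to both members.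

What should that change do? From the structures alone, the imine would have to accept electron density from the diene. The forecaster reasoned that the reactivity of C1 would matter most. An ethyl group was expected to act as a weak donor and make C1 a little less electrophilic. The 1,3-dioxolan-2-yl group was expected to withdraw electron density through its two oxygens; that withdrawal should make C1 more willing to bond to C5. The forecaster concluded that the 1,3-dioxolan-2-yl member would have the lower barrier, and it guessed a size for the gap.

Here the level is ωB97M-V/def2-TZVP//B3LYP-D3(BJ)/def2-SVP in the gas phase, energies are told in electronic energy and a barrier is measured from the separated molecules, save where something else is named. On the two barriers, the blind forecast that the 1,3-dioxolan-2-yl member would have the lower barrier holds: the barrier in electronic energy above the separated molecules at ωB97M-V/def2-TZVP//B3LYP-D3(BJ)/def2-SVP in the gas phase for the ethyl member, 24.1 kcal/mol, is higher than that for the 1,3-dioxolan-2-yl member, 20.8 kcal/mol. The blind forecast of 2.0 kcal/mol for the gap by which the 1,3-dioxolan-2-yl member would lie below the other, both barriers taken in electronic energy above the separated molecules at ωB97M-V/def2-TZVP//B3LYP-D3(BJ)/def2-SVP in the gas phase, came out 1.3 kcal/mol too small, which counts as a hit. From one member to the other, the barrier in electronic energy above the separated molecules at ωB97M-V/def2-TZVP//B3LYP-D3(BJ)/def2-SVP in the gas phase of the ethyl member lies 3.3 kcal/mol above that of the 1,3-dioxolan-2-yl member.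

A gap between two barriers leaves open what happens at the saddle points. What has to be known next is how the two transition states are built, atom by atom; charges are IAO charges and bond orders are Wiberg bond orders in the IAO basis, at B3LYP-D3(BJ)/def2-SVP. Where on the path do they stand? The transition state is early in both members.

The group stands on C1. The next bond to ask about is C5-C1. How long is it? C5-C1 at the transition state of the ethyl member, 2.54 Å, is longer than that bond at the transition state of the 1,3-dioxolan-2-yl member, 2.30 Å. And the other forming bond? C4-N8 at the transition state of the 1,3-dioxolan-2-yl member, 2.03 Å, is longer than that bond at the transition state of the ethyl member, 1.89 Å. Within the ethyl member the two can be set against each other: at the transition state of the ethyl member, C5-C1 is less advanced than C4-N8.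

What do the charges say, atom by atom? The charge on C1 at the transition state of the 1,3-dioxolan-2-yl member, -0.04 e, is more negative than that at the transition state of the ethyl member, 0.00 e. At the nitrogen end, the charge on N8 at the transition state of the ethyl member, -0.20 e, is more positive than that at the transition state of the 1,3-dioxolan-2-yl member, -0.24 e. On the diene side, the charge on C4 at the transition state of the 1,3-dioxolan-2-yl member, -0.19 e, and that at the transition state of the ethyl member, -0.17 e, are about the same.

Where does the step end? The reaction energy in electronic energy between the separate, relaxed molecules of the two sides at ωB97M-V/def2-TZVP//B3LYP-D3(BJ)/def2-SVP in the gas phase for the 1,3-dioxolan-2-yl member, -36.9 kcal/mol, is lower than that for the ethyl member, -33.7 kcal/mol.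

A sceptic also asks what the barriers look like at the level of the geometries. There, the barrier in electronic energy above the separated molecules at B3LYP-D3(BJ)/def2-SVP in the gas phase for the ethyl member, 18.2 kcal/mol, is higher than that for the 1,3-dioxolan-2-yl member, 12.5 kcal/mol.

Does the barrier go along with the C5-C1 distance at the transition state?

In this pair the lower barrier in electronic energy above the separated molecules at ωB97M-V/def2-TZVP//B3LYP-D3(BJ)/def2-SVP in the gas phase goes with the shorter C5-C1 distance at the transition state.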